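The groups at the reacting atoms can be read off the drawing of the step: `[CH:2]#[N+:4][CH2-:3].C/[N:8]=[CH:5]/CCC#N>>C[N:8]1[CH2:3][N:4]=[CH:2][C@@H:5]1CCC#N`. The step drawn here, read from left to right, is a 1,3-dipolar cycloaddition of a nitrile ylide to an imine. The nitrile ylide `[CH:2]#[N+:4][CH2-:3]` carries no substituent beyond its hydrogens: one end is C2, a methine carbon, the other is C3, a methylene carbon, and N4 stands between them. N4 bears a formal positive charge and C3 a formal negative charge. The imine `C/[N:8]=[CH:5]/CCC#N` has a methyl group on N8, while C5 bears one hydrogen and a chain of two methylene groups that ends in a cyano group. N8 and C5 are the two atoms of the imine double bond, and each of them receives one new bond. The product `C[N:8]1[CH2:3][N:4]=[CH:2][C@@H:5]1CCC#N` is a single molecule built on a five-membered ring that holds two nitrogen atoms. In it, C2-C5 forms between the methine end of the ylide and the chain-bearing carbon of the imine, and C3-N8 forms between the methylene end and the imine nitrogen. C5-N8 drops to a single bond. The carbon-nitrogen triple bond of the ylide is drawn as a double bond on the product side. No pair of atoms bonded on the reactant side stands unbonded in the product. The product as drawn has no formal charges, and C5 is a stereocentre of one given configuration. The geometries, the harmonic frequencies and the energies all come from one level, B3LYP-D3(BJ)/def2-SVP in the gas phase; each reaction energy is the difference between the separate, relaxed molecules of the two sides: what the product side has, less what the reactant side has; in this class two molecules become one. This step's reaction energy: -60.3 kcal/mol in electronic energy, -53.8 kcal/mol with zero-point energy; the correction is +6.5 kcal/mol. Zero-point energy is what vibrations hold even at absolute zero; one molecule made from two has more vibrations than the two had together. Taking every class together, over 22,029 computed steps in which two molecules become one, none larger than 28 non-hydrogen atoms, the correction has a median of +4.5 kcal/mol, and four in five lie between +3.4 kcal/mol and +5.6 kcal/mol; for a similar step of a class not counted here: add 4.5 kcal/mol to its electronic reaction energy; margin 1.1 kcal/mol. That margin comes from the classes counted, most of them cycloadditions, and holds less often outside them. In this class by itself 45 steps are counted: a median correction of +5.9 kcal/mol, with four in five from +5.7 kcal/mol to +6.5 kcal/mol; the step told here stands at the upper end of that range. The class's rule gives a further step's reaction energy with zero-point energy as its electronic reaction energy plus 5.9 kcal/mol, give or take 0.6 kcal/mol (how far that range reaches from its median); the two margins come from how far the corrections scatter; the error of the level itself is in neither. For this step the count of molecules alone leads to -55.8 kcal/mol, the calculation to -53.8 kcal/mol: a gap of 2.0 kcal/mol, outside the count's margin of 1.1 kcal/mol. The class's rule on this step: -60.3 kcal/mol plus 5.9 kcal/mol gives -54.4 kcal/mol, 0.6 kcal/mol from the computed -53.8 kcal/mol, inside the class's margin of 0.6 kcal/mol; here the class's rule comes nearer.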